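Let us begin with what stands on the board. The alkene `C/[CH:3]=[CH:7]\C` carries one methyl group on each of its two olefinic carbons, C3 and C7, and each of these also bears one hydrogen. Its partner is `N#[C:4][O:5]O`: the cyano carbon C4 is tied to nitrogen by a triple bond and joined to O5, and O5 is bound in turn to a second oxygen that bears the hydrogen. In the product `C[CH:7]([C:4]#N)[CH:3](C)[O:5]O` the cyano group sits on C7 and the hydroperoxy group on C3.

We read the bond changes straight off these drawings. C7-C4 forms, C3-O5 forms, O5-C4 breaks, and C7-C3 drops to a single bond. At the saddle point the reacting atoms C3, C7, C4 and O5 form a ring of four atoms. The geometries of the saddle point and of the minima on both sides were optimised at B3LYP-D3(BJ)/def2-SVP, and every other level is a single point on those geometries.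

How high is this saddle point above the two molecules, and what does each of the other levels say of it? Before any energy we fix our convention: barriers are counted from the separated molecules; unless something else is named they are given in electronic energy, in the gas phase, at B3LYP-D3(BJ)/def2-SVP. At the geometry's own level we have a 30.1 kcal/mol barrier in electronic energy above the separated molecules at B3LYP-D3(BJ)/def2-SVP in the gas phase. With the dispersion term left out, the calculation gives a 35.3 kcal/mol barrier in electronic energy above the separated molecules at B3LYP/def2-SVP//B3LYP-D3(BJ)/def2-SVP in the gas phase. Next on our list comes a 38.7 kcal/mol barrier in electronic energy above the separated molecules at M06-2X/def2-TZVP//B3LYP-D3(BJ)/def2-SVP in the gas phase. The remaining level returns a 36.6 kcal/mol barrier in electronic energy above the separated molecules at ωB97M-V/def2-TZVP//B3LYP-D3(BJ)/def2-SVP in the gas phase.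

Now we turn to the shifts, in the same order. As for the dispersion term, at B3LYP-D3(BJ)/def2-SVP, in electronic energy, the D3(BJ) dispersion term lowers the barrier, counted from the separated molecules, by 5.2 kcal/mol. Then, in electronic energy in the gas phase, the change from B3LYP-D3(BJ)/def2-SVP to M06-2X/def2-TZVP//B3LYP-D3(BJ)/def2-SVP raises the barrier, counted from the separated molecules, by 8.7 kcal/mol. Finally, in electronic energy in the gas phase, the change from B3LYP-D3(BJ)/def2-SVP to ωB97M-V/def2-TZVP//B3LYP-D3(BJ)/def2-SVP raises the barrier, counted from the separated molecules, by 6.5 kcal/mol.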